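How high is the barrier for this reaction, what does its transition state look like, and how far off was the forecast made from the structures alone?

Let us begin with what the forecaster could see, and what not. It had the two structures, the bonds that change, the level and the medium. It saw no number of the calculation: no energy, no length, no bond order. So we should look at the same drawing first. The reaction as drawn is `CC[C:6]#[N+:4][N-:7]C.Fc1ccc([C:1]#[CH:9])cc1>>CC[c:6]1[n:4][n:7](C)[cH:9][c:1]1-c1ccc(F)cc1`. As drawn, from left to right, this step is a 1,3-dipolar cycloaddition of a nitrile imine to an alkyne. Partner A is `CC[C:6]#[N+:4][N-:7]C`, which bears N4, C6 and N7, and partner B is `[CH:9]#[C:1]c1ccc(F)cc1`, which bears C1 and C9.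

Read the drawing slowly. In partner A, N4 sits between C6 and N7, with a formal plus charge on N4 and a formal minus charge on N7. C6 carries an ethyl group, and N7 carries a methyl group. In partner B, C1 and C9 are joined by a triple bond. C1 carries the fluorophenyl ring, and C9 is the terminal carbon with its hydrogen. Two bonds form, C6-C1 and N7-C9. The product is drawn with a five-membered ring.

Now the forecaster's reasoning. The forecaster reasoned that the alkyne would offer its largest donor coefficient at C9. It reasoned that the dipole would offer its largest acceptor coefficient at C6. It concluded that the best orbital match would pair C6 with C9, and that the drawn path would pair the two crosswise. It expected an extra cost where the ethyl-bearing C6 meets C1, the carbon with the fluorophenyl ring. Both effects should push the barrier up. The forecaster argued that the carbon end of the dipole would be the more reactive terminus. It expected C6-C1 to be the shorter and more developed of the two forming bonds. N7-C9 should trail behind. The forecaster reasoned that both bonds would still stand clear of their final lengths. It concluded that the transition state would be central.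

Now to the calculation, one question at a time. The new carbon-carbon bond comes first. The optimised structure has C6-C1 at 2.40 Å at the transition state. The forecast of 2.20 Å for C6-C1 turned out 0.20 Å too short. The finished ring has C6-C1 at 1.43 Å at the product end of the path.

The new carbon-nitrogen bond is the next question. Here the computed structure has N7-C9 at 2.31 Å at the transition state. The forecast of 2.50 Å for N7-C9 turned out 0.19 Å too long. The finished ring has N7-C9 at 1.36 Å at the product end of the path.

What motion carries the molecules across the saddle point? The transition state has a single imaginary frequency of 347i cm-1. Of the stretching of the two forming bonds in the imaginary mode, C6-C1 makes up 53%, and of the stretching of the two forming bonds in the imaginary mode, N7-C9 makes up 47%. Along the path the bonds change in one stage, and along the path N7-C9 and C6-C1 change together.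

What does the climb to that structure cost? For the energies, the setting, unless another is named: electronic energy, ωB97M-V/def2-TZVP//B3LYP-D3(BJ)/def2-SVP, the gas phase, with a barrier measured from the separated molecules. The 10.1 kcal/mol of electronic energy to distort partner A, the 5.5 kcal/mol of electronic energy to distort partner B and the electronic interaction energy of -12.2 kcal/mol between them add up to the barrier of 3.4 kcal/mol in electronic energy above the separated molecules at B3LYP-D3(BJ)/def2-SVP in the gas phase. The second figure for the climb is a 6.5 kcal/mol barrier in electronic energy above the separated molecules at ωB97M-V/def2-TZVP//B3LYP-D3(BJ)/def2-SVP in the gas phase. The blind forecast of 15.0 kcal/mol for the barrier in electronic energy above the separated molecules at ωB97M-V/def2-TZVP//B3LYP-D3(BJ)/def2-SVP in the gas phase turned out 8.5 kcal/mol too high. Across the whole step, the calculation has a -112.3 kcal/mol reaction energy in electronic energy between the separate, relaxed molecules of the two sides at ωB97M-V/def2-TZVP//B3LYP-D3(BJ)/def2-SVP in the gas phase.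

One question remains. By bond order is meant the Wiberg bond order in the IAO basis, by charge the IAO charge, at B3LYP-D3(BJ)/def2-SVP. How far have the bonds come at the saddle point? The transition state shows C6-C1 with a bond order of 0.19 at the transition state and N7-C9 with a bond order of 0.23. C6-C1 has made 15% of its change in bond order, and N7-C9 has made 17% of its change in bond order. On average the two forming bonds stand at 16% of their change in bond order, and the computed structure has a synchronicity of 0.93 at the transition state. Inside the two partners, the same structure has C6-N4 with a bond order of 2.12 at the transition state and C1-C9 with a bond order of 2.59. The blind forecast that the transition state would be central does not hold: this is an early transition state.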